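In the sulfine `COc1ccc(/[CH:7]=[S+:5]/[O-:3])cc1`, C7 carries one hydrogen and a para-methoxyphenyl ring and is drawn doubly bonded to S5, which holds a formal positive charge; S5 in turn bears O3, which holds a formal negative charge. The methoxy group stands on the ring, para to C7. In the alkyne `FC(F)(F)[C:2]#[CH:4]`, the triple bond C2-C4 joins C2, which carries the trifluoromethyl group, to C4, a terminal carbon with one hydrogen. The step as drawn is `COc1ccc(/[CH:7]=[S+:5]/[O-:3])cc1.FC(F)(F)[C:2]#[CH:4]>>COc1ccc([C@H:7]2[S:5][O:3][CH:4]=[C:2]2C(F)(F)F)cc1`. As drawn, from left to right, this step is a 1,3-dipolar cycloaddition of a sulfine (a thiocarbonyl oxide) to an alkyne. The sulfine takes part through C7, S5 and O3. Two bonds form, C7-C2 and O3-C4. Both new bonds end on the two carbons of the former triple bond: C7 is joined to the carbon with the trifluoromethyl group, and O3 to the carbon with the hydrogen. In the drawn product C7 carries four different groups: hydrogen, the ring, S5 and C2. C7-S5 drops to a single bond. C2-C4, a triple bond on the left of the drawing, stands as a double bond on the right. The formal charges on S5 and O3 are absent from the product as drawn. The product `COc1ccc([C@H]2SOC=C2C(F)(F)F)cc1` holds a five-membered ring.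

The atoms to look at along the path are C7 and C2 on one side and O3 and C4 on the other. Unless something else is named, an energy here is an electronic energy at B3LYP-D3(BJ)/def2-SVP in the gas phase, and a barrier is counted from the complex of the two partners. The charges are IAO charges and the bond orders are of Wiberg's kind, in the IAO basis. In the calculation, at 24% of the stretch of the path in which the bonds change the electronic energy at B3LYP-D3(BJ)/def2-SVP in the gas phase is 11.4 kcal/mol above the complex of the two partners, with C7-C2 at 2.51 Å (bond order 0.13), O3-C4 at 2.17 Å (0.20). Where does the transition state lie? The transition state lies at 37% of the stretch of the path in which the bonds change. At the transition state the reacting atoms C7, S5, O3, C4 and C2 form a ring. How high does this transition state stand? The calculation gives a barrier in electronic energy above the complex of the two partners at B3LYP-D3(BJ)/def2-SVP in the gas phase that comes to 13.3 kcal/mol. Beside it stands a barrier in electronic energy above the complex of the two partners at ωB97M-V/def2-TZVP//B3LYP-D3(BJ)/def2-SVP in the gas phase that comes to 19.8 kcal/mol. How far have the bond changes come at the transition state? Judged by how far the bond changes have come at the transition state, 28% on average (under 40% early, over 60% late), the transition state is early; the per cent of the stretch says where it lies on the way, which is another measure. Along the path the bonds change in one stage. The bonds to read once more are C7-C2 and O3-C4. On the computed path, at 75% of the stretch of the path in which the bonds change the electronic energy at B3LYP-D3(BJ)/def2-SVP in the gas phase is 16.6 kcal/mol below the complex of the two partners, with C7-C2 at 1.97 Å (bond order 0.75), O3-C4 at 1.50 Å (0.96). The point at 75% of that stretch is not the path's end: its energy stands 43.3 kcal/mol above the minimum at the product end of the path. The whole step comes out in the calculation with a reaction energy of -59.9 kcal/mol in electronic energy between the minima at the two ends of the path at B3LYP-D3(BJ)/def2-SVP in the gas phase. Oxidised sulfur needs a larger basis than def2-SVP. B3LYP-D3(BJ)/def2-SVP puts this step's reaction energy too low: on the same geometries ωB97M-V/def2-TZVP gives -53.1 kcal/mol.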